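`C[S@:7](=[O:9])[CH2:3]/[CH:4]=[CH:8]/C1CCC1`

Start with the groups in the drawing: a methyl group sits on the sulfur S7, a cyclobutyl group sits on the alkene carbon C8, and the methylene carbon C3 links S7 to the alkene: `C[S@:7](=[O:9])[CH2:3]/[CH:4]=[CH:8]/C1CCC1>>C[S:7][O:9][C@@H:8](C1CCC1)[CH:4]=[CH2:3]`. As drawn, from left to right, this step is a [2,3]-sigmatropic rearrangement of an allylic sulfoxide or selenoxide (the Mislow-Evans type).

On the left stands an allylic sulfoxide. Its sulfur S7 is a stereocentre and carries the methyl group, the oxygen O9, drawn with a double bond, and C3. The alkene carbons C4 and C8 each carry one hydrogen, and their double bond is drawn trans. On the right stands a sulfenate ester with a terminal vinyl group. S7 now has just two partners, the methyl group and O9, and it is no longer a stereocentre. The new bond is C8-O9, which ties the oxygen to the carbon with the cyclobutyl group. C3-S7 breaks. C4-C3 rises to a double bond, C8-C4 drops to a single bond, and S7-O9 drops to a single bond. The stereocentre of the product is C8, which carries a hydrogen, the cyclobutyl group, O9 and C4. S7, O9, C8, C4 and C3 are the five atoms of the ring at the transition state.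

The geometries come from B3LYP-D3(BJ)/def2-SVP and stay the same at both levels; a reaction energy is the difference between the reactant and the product, each at its lowest located minimum; electronic energies in the gas phase are used throughout. For this step the calculation gives a reaction energy of -9.4 kcal/mol at B3LYP-D3(BJ)/def2-SVP and of 2.8 kcal/mol at B3LYP-D3(BJ)/def2-TZVP; that is a shift of +12.2 kcal/mol; the reaction energy's sign turns between the two levels. For this class (139 counted steps), the median shift is +11.6 kcal/mol and eight of ten fall between +6.5 kcal/mol and +13.0 kcal/mol; this step is among those counted and lies inside that span. With a further step of this class in hand, the estimate of the reaction energy at B3LYP-D3(BJ)/def2-TZVP is the value at B3LYP-D3(BJ)/def2-SVP plus 11.6 kcal/mol, with a margin of 5.1 kcal/mol, that span's farthest reach from its median; the margin is on the shift between the two levels alone, not on how accurate either level is. This step by the rule: -9.4 kcal/mol plus 11.6 kcal/mol comes to 2.2 kcal/mol, against 2.8 kcal/mol at B3LYP-D3(BJ)/def2-TZVP; the difference, 0.6 kcal/mol, is inside the margin.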